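How high is the barrier of the step below, and how many numbers can carry that name for one saddle point? The step as drawn is `O=c1[c:7](c(-c2nc(Cl)c([nH]2)Cc2ccc(F)cc2)nc2C(C)(C)OCCn12)[O-:8].C=C[CH2:9][Br:3]>>C1COC(C)(c2nc(-c3nc(c([nH]3)Cc3ccc(cc3)F)Cl)[c:7](c(n12)=O)[O:8][CH2:9]C=C)C.[Br-:3]`. The substrate is built on two fused six-membered rings, and an imidazole ring hangs on one of them. In this substrate O8 bears the formal negative charge and sits on C7. The neighbours of C7 are a ring carbonyl carbon and the ring carbon that carries the imidazole ring. In the allyl bromide, C9 is a methylene carbon that holds Br3 and stands next to a vinyl group. Comparing the two sides, O8-C9 forms and C9-Br3 breaks, and bromide stands alone as an anion in the products. In kind, the step is a halide displacement at carbon by an aryloxide.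

How high does the saddle point lie? Does that number change with the kind of energy? And where does the count begin? The scale is gas-phase electronic energy, from the separated molecules, save where noted. The source of both geometries and energies is OrbMol v2 (a neural network potential).

This step carries a 2.2 kcal/mol barrier in electronic energy above the isolated molecules. Now the kind of energy. The treatment of low modes after Grimme places the entropy of each vibration between that of a harmonic oscillator and that of a free rotor, the softer the vibration the closer to the rotor, while zero-point energy and enthalpy stay harmonic. Read in that free energy, the same saddle point carries a 16.1 kcal/mol barrier in free energy (low modes after Grimme, 298 K, 1 atm) above the separate molecules. In free energy, the barrier from the separated molecules lies 13.9 kcal/mol higher than in electronic energy. The path began from a single initial conformer.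

Next comes the zero of the count, back in electronic energy. With the two partners bound to each other, this step carries a 15.8 kcal/mol barrier in electronic energy above the complex of both partners. Counting from the complex of both partners instead of the isolated molecules adds 13.6 kcal/mol to the electronic barrier. The free energy on this same zero gives a 16.0 kcal/mol barrier in free energy above the complex of both partners. The potential aims to copy ωB97M-V in def2-TZVPD.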